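`[H]/N=[CH:1]\[CH:6](N)[N:3](C)[C:5](=O)O`

Which bonds change in this step, and between which atoms? Begin with the ring of four atoms, C1, C5, N3 and C6, that the reacting atoms form at the saddle point of this reaction: `[H]/N=[CH:1]\[CH:6](N)[N:3](C)[C:5](=O)O>>C/[N:3]=[CH:6]/N.[H]/N=[CH:1]\[C:5](=O)O`. Sorted by what happens to the bonds, this step stands with steps that start from one molecule, from two public data sets, recomputed at one level, in which likewise a carbon-carbon bond forms, a carbon-carbon bond breaks, a carbon-nitrogen bond breaks and a carbon-nitrogen single bond becomes a double bond. The class takes in which changing bonds share an atom and leaves out all else in a structure; in size the members go up to 10 non-hydrogen atoms.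

Now take the reactant atom by atom, as drawn. It is a single open chain, and C6 is the junction of that chain: it bears one hydrogen and an amino group, and it is bonded to C1 and to N3. C1 is the carbon of an imine group: it bears one hydrogen and is double-bonded to a nitrogen that carries a hydrogen of its own. N3 bears a methyl group and is bonded to both C6 and C5. C5 is the carbon of a carboxyl group, with its carbonyl oxygen and its hydroxyl group.

Two bonds break, C6-C1 and N3-C5, and one bond forms, C5-C1. C6-N3 rises to a double bond. One product, `C/[N:3]=[CH:6]/N`, holds that double bond, with the methyl group on N3 and the amino group on C6. The other product, `[H]/N=[CH:1]\[C:5](=O)O`, holds the new bond, and its imine carbon C1 now bears the carboxyl group.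

B3LYP-D3(BJ)/def2-SVP, gas phase, for energies, geometries and harmonic frequencies alike; in this class one molecule passes through the saddle point, and both barriers count from the minimum at the reactant end of the path. No vibration is ever at rest; what all of them keep at absolute zero is the zero-point energy, and its change enters the barrier. This step's barrier is 77.7 kcal/mol in electronic energy and 74.5 kcal/mol with zero-point energy: a correction of -3.2 kcal/mol. 151 steps counted for the class: a median correction of -3.2 kcal/mol, four in five between -4.2 kcal/mol and -2.4 kcal/mol; this step's correction lies inside that range. On a further step of the class take 3.2 kcal/mol off the electronic barrier and keep a margin of 1.0 kcal/mol: that held in at least four of five counted steps. Here: 77.7 kcal/mol less 3.2 kcal/mol leaves 74.5 kcal/mol, against 74.5 kcal/mol computed: 0.0 kcal/mol apart, inside the margin.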